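Which atoms make up the ring in which the bonds change? The step as drawn is `CS[C:7](=[S:5])[O:6][C:9](C)(C)[CH2:8]C1CC1>>CS[C:7]([SH:5])=[O:6].C[C:9](C)=[CH:8]C1CC1`. At the saddle point the reacting atoms form a ring of six atoms: H8, S5, C7, O6, C9 and C8. As drawn, from left to right, this step is a Chugaev elimination.

Before any number can be trusted, the structures have to be straight. What does the left side contain, atom by atom? C7 carries a methylthio group, a double bond to S5 and a single bond to O6. O6 is joined to C9, which bears two methyl groups and C8. C8 carries a cyclopropyl ring, H8 and one further hydrogen.

What has to change on the way to the right side? The H8-S5 bond forms, and H8-C8 and C9-O6 break. C8-C9 rises to a double bond, O6-C7 rises to a double bond, and C7-S5 drops to a single bond.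

That leaves the open questions. How high is the barrier? How much does its number differ from one level to another? And what does the reaction energy come to at each of them?

A barrier is always a barrier at some level. The saddle point and the minima on both sides were optimised at B3LYP-D3(BJ)/def2-SVP in the gas phase, and every other level here is a single point on those geometries. One convention has to be pinned down before an energy means anything: energies are given in electronic energy at B3LYP-D3(BJ)/def2-SVP in the gas phase and a barrier is counted from the reactant at its lowest located minimum, unless something else is named.

Take the shifts one at a time, beginning with the level that keeps the name of the geometry's own method and changes the basis set. Going from B3LYP-D3(BJ)/def2-SVP to B3LYP-D3(BJ)/def2-TZVP//B3LYP-D3(BJ)/def2-SVP, in electronic energy in the gas phase, lowers the barrier, counted from the reactant at its lowest located minimum, by 1.9 kcal/mol. What of a level that differs in both method and basis set? Going from B3LYP-D3(BJ)/def2-SVP to M06-2X/6-31G(d)//B3LYP-D3(BJ)/def2-SVP, in electronic energy in the gas phase, raises the barrier, counted from the reactant at its lowest located minimum, by 9.2 kcal/mol. One more method remains to be asked about, this time with a triple-zeta basis set. Going from B3LYP-D3(BJ)/def2-SVP to ωB97X-D/def2-TZVP//B3LYP-D3(BJ)/def2-SVP, in electronic energy in the gas phase, raises the barrier, counted from the reactant at its lowest located minimum, by 4.1 kcal/mol.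

A shift names only a difference. What barrier does each level give? On the geometries optimised at B3LYP-D3(BJ)/def2-SVP, the saddle point's and those of the minima on both sides, the barrier in electronic energy above the reactant at its lowest located minimum in the gas phase comes to 26.8 kcal/mol at B3LYP-D3(BJ)/def2-SVP, 24.9 kcal/mol at B3LYP-D3(BJ)/def2-TZVP, 36.0 kcal/mol at M06-2X/6-31G(d) and 30.9 kcal/mol at ωB97X-D/def2-TZVP.

What remains to be known is the energy between the two ends of the step, with the saddle point left aside. The reference value is a 12.6 kcal/mol reaction energy at B3LYP-D3(BJ)/def2-SVP in the gas phase, in electronic energy, between the separate, relaxed molecules of the two sides. Next comes a 6.4 kcal/mol reaction energy at B3LYP-D3(BJ)/def2-TZVP//B3LYP-D3(BJ)/def2-SVP in the gas phase, in electronic energy, between the separate, relaxed molecules of the two sides. The third entry is an 18.7 kcal/mol reaction energy at M06-2X/6-31G(d)//B3LYP-D3(BJ)/def2-SVP in the gas phase, in electronic energy, between the separate, relaxed molecules of the two sides. The last of the four is an 8.8 kcal/mol reaction energy at ωB97X-D/def2-TZVP//B3LYP-D3(BJ)/def2-SVP in the gas phase, in electronic energy, between the separate, relaxed molecules of the two sides.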